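Begin with what the forecaster had on its desk: the two structures, the bonds that change, the level, the medium and the question. What was hidden from it? Every number of the calculation, which means no energy, no length and no charge. You start from the same place, with the reaction as drawn: `CC/[CH:2]=[N+:6](/C)[CH2-:3].c1cc([C:7]#[CH:8])co1>>CC[C@H:2]1[N:6](C)[CH2:3][C:7](c2ccoc2)=[CH:8]1`. As drawn, from left to right, this step is a 1,3-dipolar cycloaddition of an azomethine ylide to an alkyne. Partner A is `[CH2-:3]/[N+:6](C)=[CH:2]\CC`, which bears C2, C3 and N6, and partner B is `[CH:8]#[C:7]c1ccoc1`, which bears C7 and C8.

Take partner A. N6 carries a methyl group and stands between C2, which bears an ethyl group, and C3, a bare methylene end. Partner B is a terminal alkyne: C8 carries a hydrogen, and C7 carries the furan ring. Which bonds must form? C2-C8 and C3-C7 form, and a ring of five atoms closes.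

What would you make of that with no computer at hand? The forecaster reasoned that an ethyl group and a methyl group would give partner A none of the stabilization of an ester or aryl group. It concluded that the dipole should be highly reactive, with a high-lying occupied orbital. The forecaster thought the furan ring would activate the alkyne only weakly. Such a pairing should give a fairly low barrier. The forecaster expected C3 to stand closer to C7 than C2 to C8 at the saddle point, because it judged C3 the more electron-rich and less encumbered end. It expected an early transition state because it judged the dipole very reactive and the reaction strongly exothermic. Both forming bonds should then still be long.

Now to the calculation. How far apart are the reacting carbons at the saddle point? The optimised structure has C2-C8 at 2.43 Å at the transition state. The forecast of 2.40 Å for C2-C8 was 0.03 Å too short, which counts as a hit. At the other pair of carbons, the computed geometry has C3-C7 at 2.61 Å. The forecast of 2.25 Å for C3-C7 was 0.36 Å too short. The guess that C3 would stand closer to C7 than C2 to C8 does not hold: C2-C8 is the shorter of the two distances. For scale, you can set beside these C2-C8 at 1.50 Å at the product end of the path and C3-C7 at 1.51 Å.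

Distances alone tell you only part of the story, so bring in the electrons. By bond order is meant the Wiberg bond order in the IAO basis, by charge the IAO charge, at B3LYP-D3(BJ)/def2-SVP. Between the partners you find a C2-C8 bond order of 0.22 at the transition state and a C3-C7 bond order of 0.17. Within the partners you meet a C2-N6 bond order of 1.32, a C3-N6 bond order of 1.35 and a C8-C7 bond order of 2.58. How far have the new bonds come? C2-C8 has covered 21% of the way to its product bond order, and C3-C7 has covered 17% of the way to its product bond order. The two forming bonds have made 19% of their change in bond order on average. The blind forecast that the transition state would be early holds: this is an early transition state.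

Which way does the charge go? Partner A has given up 0.16 e of charge at the transition state, and partner B has taken up 0.16 e of charge at the transition state. The frontier orbitals stand like this: the gap from the HOMO of partner B to the LUMO of partner A at B3LYP-D3(BJ)/def2-SVP, 6.4 eV, is larger than the gap from the HOMO of partner A to the LUMO of partner B at B3LYP-D3(BJ)/def2-SVP, 3.6 eV.

One convention for the energies: unless the sentence names something else, read every energy as electronic energy at ωB97M-V/def2-TZVP on geometries from B3LYP-D3(BJ)/def2-SVP in the gas phase and every barrier as measured from the separated molecules. What does it cost to deform the two partners? The electronic distortion energy of partner A at B3LYP-D3(BJ)/def2-SVP in the gas phase, 6.2 kcal/mol, and that of partner B, 6.3 kcal/mol, are about the same. Against that cost stands an electronic interaction energy of -13.3 kcal/mol between the two distorted partners at the transition state at B3LYP-D3(BJ)/def2-SVP in the gas phase. For the whole step, the calculation gives a -86.6 kcal/mol reaction energy at ωB97M-V/def2-TZVP//B3LYP-D3(BJ)/def2-SVP in the gas phase, in electronic energy, between the separate, relaxed molecules of the two sides. And how high is the pass itself? The computed path has a barrier of 2.4 kcal/mol at ωB97M-V/def2-TZVP//B3LYP-D3(BJ)/def2-SVP in the gas phase, in electronic energy, above the separated molecules. The blind forecast of 14.0 kcal/mol for the barrier in electronic energy above the separated molecules at ωB97M-V/def2-TZVP//B3LYP-D3(BJ)/def2-SVP in the gas phase was 11.6 kcal/mol too high.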